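The bonds to make and break can be read straight off this line: `C1CC[S:7]C1.N#Cc1cccc([C:5](=[O:1])[O:3][OH:6])c1>>C1CC[S:7](=[O:6])C1.N#Cc1cccc([C:5]([OH:1])=[O:3])c1`. S7-O6 forms, H6-O1 forms, O6-H6 breaks and O6-O3 breaks. I read that as a peracid oxidising a sulfide. On the left, `C1CC[S:7]C1` is a saturated ring of five atoms, four carbons and one sulfur, and that sulfur, S7, has two carbon neighbours and no oxygen. Its partner, `N#Cc1cccc([C:5](=[O:1])[O:3][OH:6])c1`, is a ring of six carbons with a cyano group and, meta to it, the carbon C5. C5 has a double bond to O1 and a single bond to O3. O3 is joined to O6, and O6 carries H6. So the oxygen that ends up on sulfur is O6, the outer oxygen of the peroxy chain. H6 does not travel with it: on the right, the former H6 sits on O1. The two oxygens on C5 swap roles as drawn. O3, singly bonded in the peracid, is the carbonyl oxygen of the product, and O1, doubly bonded in the peracid, is the hydroxyl oxygen. C5-O1 drops to a single bond, and O3-C5 rises to a double bond. The products are `O=S1CCCC1`, the same ring with one oxygen on sulfur, and `N#Cc1cccc(C(=O)O)c1`, the carboxylic acid. Neither the cyano group nor the ring of six carbons changes a bond. All six changes belong to one step, with one saddle point between the minima on either side. How high is that saddle point above the two partners?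

Energies are electronic, at B3LYP-D3(BJ)/def2-SVP; the barrier is counted from the complex of the two partners; each number in a solvent rests on single points at the gas-phase geometries and is set against the gas phase; 0.5 kcal/mol or less counts as about the same. For this oxygen transfer the calculation finds a barrier of 11.4 kcal/mol in the gas phase. In the conductor-like model acetonitrile lowers the barrier by 2.5 kcal/mol and toluene lowers it by 1.3 kcal/mol. In SMD acetonitrile lowers the barrier by 1.8 kcal/mol and toluene lowers it by 1.1 kcal/mol. For acetonitrile SMD leaves the barrier 0.7 kcal/mol above the conductor-like model's, the larger of the two gaps between the models. On the sulfur side, the product ring has S7 with O6 as its one new neighbour. Charges are IAO charges. The named atoms are S7 of the ring, O6 and H6 of the peroxy end, O3 and O1 on C5, and C5 itself; at them S7-O6 forms, H6-O1 forms, O6-H6 breaks, O6-O3 breaks, C5-O1 drops to a single bond and O3-C5 rises to a double bond. At the transition state the named atoms bear 0.58 e more charge, signs aside, than at the reactant end of the path. Of every 100 steps computed alike whose named atoms bear over 0.10 e more charge, signs aside, at the transition state, acetonitrile in the conductor-like model lowers the barrier in 62, leaves it about the same in 21 and raises it in 17: this step is one of the 62 with the lower barrier; in SMD acetonitrile lowers this step's barrier.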